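Student: I have this reaction, `Clc1cccc([N:4]=[N+:1]=[N-:6])c1.C[C:7]#[CH:3]>>C[c:7]1[n:4](-c2cccc(Cl)c2)[n:1][n:6][cH:3]1`, and I want to follow it from left to right: what happens to the atoms, and how much energy does it take?

Tutor: Begin with the bonds that have to be made. Two new bonds form, N4-C7 and N6-C3, and the drawing shows no bond breaking outright. Now read the atoms off the left side. N4 is the azide nitrogen joined to the ring that carries the chlorine, N1 is the central nitrogen with the formal plus charge, and N6 is the terminal nitrogen with the formal minus charge. In the alkyne, C7 is the carbon that bears the methyl group and C3 is the carbon that bears the hydrogen.

Now the right side. N4, N1, N6, C3 and C7 stand in a five-membered ring, in that order around it. The chlorophenyl group is still on N4, the methyl group is still on C7, and C3 keeps its hydrogen. The links N4-N1, N1-N6 and C7-C3 remain as sides of that ring, so the azide chain and the alkyne have joined end to end.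

The step drawn here, read from left to right, is a 1,3-dipolar cycloaddition of an azide to an alkyne.

To follow the path, we need two conventions. The level is B3LYP-D3(BJ)/def2-SVP in the gas phase, the energies are given in electronic energy and a barrier is counted from the complex of the two partners, unless something else is named. Charges are IAO charges and bond orders are Wiberg bond orders in the IAO basis.

How far apart are N4 and C7, and N6 and C3, at a point close to the start of the stretch in which these atoms bond? 1% into the stretch of the path in which the bonds change, the electronic energy at B3LYP-D3(BJ)/def2-SVP in the gas phase stands at 13.7 kcal/mol above the complex of the two partners; N4-C7 is 2.54 Å long (bond order 0.06), N6-C3 is 2.45 Å long (0.08).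

Where does the transition state lie? The transition state comes at 29% of the stretch of the path in which the bonds change. Judged by how far the bond changes have come at the transition state, 23% on average (under 40% early, over 60% late), the transition state is early; the per cent of the stretch says where it lies on the way, which is another measure.

How high does that transition state stand? The calculation gives a barrier of 20.8 kcal/mol above the complex of the two partners, in electronic energy at B3LYP-D3(BJ)/def2-SVP in the gas phase. Beside it stands a barrier of 25.0 kcal/mol above the complex of the two partners, in electronic energy at ωB97M-V/def2-TZVP//B3LYP-D3(BJ)/def2-SVP in the gas phase.

The path has a single stage.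

What have N4-C7 and N6-C3 become on the product side of the transition state? 77% into the stretch of the path in which the bonds change, the electronic energy at B3LYP-D3(BJ)/def2-SVP in the gas phase stands at 21.4 kcal/mol below the complex of the two partners; N4-C7 is 1.79 Å long (bond order 0.85), N6-C3 is 1.47 Å long (1.12). From the point at 77% of that stretch the energy has 41.2 kcal/mol yet to fall to the minimum at the product end of the path. The calculation finds a -62.6 kcal/mol reaction energy between the minima at the two ends of the path, in electronic energy at B3LYP-D3(BJ)/def2-SVP in the gas phase.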